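Begin with the drawing: `N#Cc1c(N)c(C#N)c([S@:2]([CH2:3][CH:7]=[CH2:9])=[O:1])c(-c2ccccc2)c1-c1ccccc1>>N#Cc1c(N)c(C#N)c([S:2][O:1][CH2:9][CH:7]=[CH2:3])c(-c2ccccc2)c1-c1ccccc1`. What sits on the reacting atoms? S2 carries O1, the methylene carbon C3 and an aryl ring. That ring bears two cyano groups, an amino group and two phenyl groups. The two ring positions flanking the sulfur-bearing carbon carry a cyano group and a phenyl group. C3 is joined to C7, and C7 is doubly bonded to the terminal carbon C9. Which bonds have to change? C9-O1 forms and C3-S2 breaks, while C7-C3 becomes a double bond and C9-C7 turns into a single bond. S2-O1 drops to a single bond as well. As drawn, the step is a [2,3]-sigmatropic shift of an allyl sulfoxide.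

What could be foreseen from these structures? The forecaster reasoned that the two cyano groups would make the ring strongly electron-poor. That ring should stabilize negative charge developing on the sulfur-oxygen unit and should make sulfur a better leaving center. The forecaster concluded that the barrier would be lowered slightly on that account. It expected substantial cleavage of C3-S2 in the transition structure. For C9-O1 it expected an advanced but incomplete bond.

How long is the breaking bond in the calculation? The optimised structures have C3-S2 at 1.84 Å in the path's first minimum and C3-S2 at 2.40 Å in the transition structure. The forecast of 2.40 Å for C3-S2 was right to the printed digit. And the new bond? The computation yields C9-O1 measuring 2.05 Å at the saddle and C9-O1 at 1.45 Å at the end of the path. The blind guess of 2.05 Å for C9-O1 at the saddle point was right to the printed digit.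

How much bonding do these lengths leave? The Wiberg bond orders were taken from GFN2-xTB. The saddle point has a bond order of 0.30 for C9-O1 in the transition state and a bond order of 0.38 for C3-S2. Three other bonds show a bond order of 1.63 for S2-O1, a bond order of 1.47 for C7-C3 and a bond order of 1.47 for C9-C7.

Then how high is the barrier? Barriers start from the minimum on the reactant side, as gas-phase electronic energy, if nothing else is said. OrbMol v2 (a neural network potential) gave the energies and structures. The computed step has a barrier of 22.9 kcal/mol. The blind forecast of 19.5 kcal/mol for the barrier came out 3.4 kcal/mol too low. The step closes with a -2.8 kcal/mol reaction energy, from one end of the path to the other. The barrier rests on one starting conformer. The potential stands in for ωB97M-V in def2-TZVPD. To agree with DFT on steps of this kind, the energy of the saddle point was lowered by three tenths of a kcal/mol. The gas-phase reaction energy does not settle the direction: in solution an allylic sulfoxide is usually more stable than its sulfenate, though less so with an electron-poor ring on sulfur.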